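`C[C:3]#[N+:1][O-:4].O=C1C=C(Br)C(=O)[CH:7]=[CH:8]1`

I start with the ring in which the bonds change. At the saddle point the reacting atoms close a ring of five: C3, N1 and O4 from `C[C:3]#[N+:1][O-:4]`, C7 and C8 from `O=C1C=C(Br)C(=O)[CH:7]=[CH:8]1`. I read the three-atom partner as drawn. C3 bears a methyl group and is triply bonded to N1. N1 carries the positive formal charge, O4 the negative one. Now the other partner. It is a six-membered ring with two carbonyl groups and two ring double bonds. One of these double bonds bears the bromine. The other, C7-C8, bears only hydrogens, and that is the one that reacts.

I commit to the bond changes. C3-C7 forms. O4-C8 forms. C7-C8 drops to a single bond. The triple bond of C3 and N1 is drawn as a double bond afterwards. The product is `C[C:3]1=[N:1][O:4][C@H:8]2C(=O)C=C(Br)C(=O)[C@@H:7]12`, a new five-membered ring fused to the old six-membered one along C7-C8. The bromine-bearing double bond and both carbonyl groups are still there as drawn.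

The saddle point and the minima on both sides were optimised at B3LYP-D3(BJ)/def2-SVP. Every other level is a single point on those geometries. One convention before any energy: energies are given in electronic energy at B3LYP-D3(BJ)/def2-SVP in the gas phase, unless something else is named, and a barrier is counted from the separated molecules.

What is open? How does the barrier differ when I go from the geometry's own level to each of the others? And what do the barriers themselves come to?

I take the shifts one level at a time. I begin here: set against B3LYP-D3(BJ)/def2-SVP, M06-2X/def2-TZVP//B3LYP-D3(BJ)/def2-SVP raises the barrier, counted from the separated molecules, by 8.1 kcal/mol, both in electronic energy in the gas phase. Next level: set against B3LYP-D3(BJ)/def2-SVP, PBE0-D3(BJ)/def2-TZVP//B3LYP-D3(BJ)/def2-SVP raises the barrier, counted from the separated molecules, by 2.3 kcal/mol, both in electronic energy in the gas phase. Then the third: set against B3LYP-D3(BJ)/def2-SVP, ωB97M-V/def2-TZVP//B3LYP-D3(BJ)/def2-SVP raises the barrier, counted from the separated molecules, by 4.6 kcal/mol, both in electronic energy in the gas phase. And the fourth: set against B3LYP-D3(BJ)/def2-SVP, ωB97X-D/def2-TZVP//B3LYP-D3(BJ)/def2-SVP raises the barrier, counted from the separated molecules, by 7.4 kcal/mol, both in electronic energy in the gas phase.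

Now the barriers, in the same order of levels: with the saddle point and the minima on both sides kept as optimised at B3LYP-D3(BJ)/def2-SVP, the barrier in electronic energy above the separated molecules in the gas phase comes to 3.0 kcal/mol at B3LYP-D3(BJ)/def2-SVP, 11.1 kcal/mol at M06-2X/def2-TZVP, 5.2 kcal/mol at PBE0-D3(BJ)/def2-TZVP, 7.6 kcal/mol at ωB97M-V/def2-TZVP and 10.4 kcal/mol at ωB97X-D/def2-TZVP.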